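What changes in this step, and how high is its barrier?

Let us begin with the groups that sit on and next to the reacting atoms, and for that we need the drawing: `CC1O[C:6](C)(O)[C:1]1(N)[OH:3]>>CC(O[CH:6](C)O)[C:1](N)=[O:3]`. A class means here the same pattern of bonds that form, break or change their order, between the same elements; its members are steps of two public data sets, computed anew.

The reactant, `CC1O[C:6](C)(O)[C:1]1(N)[OH:3]`, is an oxetane: a four-membered ring of three carbons and one oxygen. C1 and C6 are neighbours in that ring. C1 carries an amino group and a hydroxyl group, whose oxygen is O3 and whose hydrogen is H3. Its other ring neighbour is a carbon that bears a methyl group and one hydrogen. C6 carries a methyl group and a second hydroxyl group, and its other ring neighbour is the ring oxygen. Neither C1 nor C6 has a hydrogen of its own in the reactant.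

Now read across the arrow. O3-H3 breaks. C6-H3 forms, and H3 now sits on carbon. C6-C1 breaks, and this opens the drawn ring. C1-O3 rises to a double bond. The ring oxygen keeps both of its bonds.

At the saddle point, the reacting atoms C6, C1, O3 and H3 form a ring of four atoms.

The product, `C[CH:6](O)OC(C)[C:1](N)=[O:3]`, is an open chain. What is new in it is a primary amide at C1, which bears the doubly bonded O3 and the amino group, and a hydrogen on C6, which also bears its methyl group, its hydroxyl group and the former ring oxygen, now an ether link between the two halves of the chain.

The geometries come from B3LYP-D3(BJ)/def2-SVP; the barriers, electronic energies in the gas phase, count from the minimum at the reactant end of the path. +0.3 kcal/mol: by so much this step's barrier moves from B3LYP/def2-SVP, 54.5 kcal/mol, to B3LYP-D3(BJ)/def2-SVP, 54.8 kcal/mol. The class's own record, 194 steps computed alike: a median move of 0.0 kcal/mol, eight of ten from -0.4 kcal/mol to +0.4 kcal/mol: this step lies inside that span. The class's median move, 0.0 kcal/mol, is small: what counts on a next step of this class computed alike is the allowance: the barrier at B3LYP/def2-SVP with the median added came within 0.4 kcal/mol of the barrier at B3LYP-D3(BJ)/def2-SVP in eight of ten or more of these steps. This step's own sum, 54.5 kcal/mol, misses its barrier at B3LYP-D3(BJ)/def2-SVP by 0.3 kcal/mol: within the allowance; taken as it is, the barrier at B3LYP/def2-SVP misses that at B3LYP-D3(BJ)/def2-SVP by 0.3 kcal/mol; this step is one of the 194 steps counted.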